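I begin with what is drawn. `OC(=O)CCN1CCN(CC1)C[CH2:9]OCc1ccccc1.c1cccc2c1C(=O)[N:5]([O:2])C2=O>>c1c(cccc1)CO[CH:9]CN1CCN(CCC(O)=O)CC1.O=C1c2c(cccc2)C(=O)[N:5]1[OH:2]`

I read the left side. C9 is a methylene carbon and it carries H9. C9 is bonded to an ether oxygen, and that oxygen bears a benzyl group. On its other side C9 is joined to a second methylene carbon, which leads to a ring nitrogen. That ring has six atoms, two of them nitrogens. The far nitrogen carries a chain that ends in a carboxylic acid group.

Now the partner. The imide ring of the phthalimide oxyl has five atoms. O2 sits on N5, the ring nitrogen. Two carbonyl groups flank N5. The radical site is drawn on O2.

On the right side, the former H9 sits on O2 and C9 has lost it. I commit to two changes. C9-H9 breaks. H9-O2 forms.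

The reaction is a hydrogen atom transfer to the phthalimide N-oxyl radical.

Before any number, I set down a forecast. The forecaster had the drawings, the changing bonds, the method and the questions, and no number. The forecaster reasoned that the lone pair on the ether oxygen would stabilise the radical at C9. It thought the new oxygen-hydrogen bond would be rather weak, and it concluded that the step would be mildly uphill. An electrophilic oxyl radical should suit the hydridic hydrogen next to the ether oxygen. Polar charge transfer from the substrate should lower the barrier somewhat. The forecaster argued that binding between the partners would be partly lost at the saddle point, and it judged that this would add a little to the barrier. The forecaster reasoned that an uphill step would have a slightly late transition state, with H9 past the midpoint.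

Now I turn to the calculation. Behind coordinates and energies stands a neural network potential named OrbMol v2. The potential imitates ωB97M-V/def2-TZVPD. Electronic energies were corrected by a small network trained on related steps at the potential's target DFT level. Gas-phase electronic energy is meant, measured from the complex of both partners.

I take the whole step now. The calculation finds an 8.7 kcal/mol reaction energy between the two end minima, with the products still together as one complex.

Next I want the height. The climb comes out as an 18.1 kcal/mol barrier. The blind forecast of 14.0 kcal/mol for the barrier turned out 4.1 kcal/mol too low. The start is one located arrangement of the partners, in one conformer, which need not be the lowest.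

On to the geometry. I look at the oxyl side. The three structures give N5-O2 of length 1.25 Å at the path's start, N5-O2 measuring 1.33 Å at the saddle and N5-O2 measuring 1.36 Å in the path's last minimum.

Now the bond that breaks. The reactant has C9-H9 at 1.10 Å at the start of the path. The saddle point has C9-H9 of length 1.27 Å. The guess of 1.30 Å for C9-H9 ended up 0.03 Å too long.

One bond remains. In the product I find H9-O2 measuring 0.99 Å at the path's end. The optimised saddle point shows an H9-O2 length of 1.30 Å. The guess of 1.20 Å for H9-O2 proved 0.10 Å too short. At the saddle H9 is still slightly nearer C9 than O2, short of the midpoint that the forecaster expected it to have passed. Zero-point energy is missing from the electronic energies, and a hydrogen moves in this step. The drawing leaves out a hydrogen bond from a hydroxyl hydrogen that stays on its atom to a carbonyl oxygen (two bonds from N5), present at all three points.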